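`[CH3:5][OH:1].FC(F)(F)[C:4](c1ccccc1Cl)=[O:3]>>[CH2:5]=[O:1].FC(F)(F)[C@H:4](c1ccccc1Cl)[OH:3]`

`[CH3:5][OH:1].FC(F)(F)[C:4](c1ccccn1)=[O:3]>>[CH2:5]=[O:1].FC(F)(F)[C@H:4](c1ccccn1)[OH:3]`

As drawn, from left to right, either reaction is an uncatalysed transfer of two hydrogens from an alcohol to a carbonyl group.

The single change between the two structures is the ring on C4. The 2-chlorophenyl member has a benzene ring with a chlorine on the ring carbon next to the attachment point; the 2-pyridyl member has a six-membered ring with a nitrogen as the ring atom in that position. Note for later: this group is bonded directly to C4, which is a reacting atom, and neither the chlorine nor the ring nitrogen carries a label.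

Everything else is shared. Methanol is the alcohol in both: C5 is its methyl carbon and carries H5, O1 is its hydroxyl oxygen and carries H1. The other molecule is a ketone, with C4 as the carbonyl carbon double-bonded to O3 and a trifluoromethyl group as the substituent opposite the ring.

Two bonds form, H5-C4 and H1-O3, and two break, H5-C5 and O1-H1. C5-O1 rises to a double bond and C4-O3 drops to a single bond.

Products: formaldehyde, made of C5 and O1, plus a secondary alcohol. In that alcohol C4 carries the former H5, the trifluoromethyl group, the ring and O3, and O3 is a hydroxyl oxygen with the former H1 on it. C4 is drawn as a stereocentre with one configuration.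

The energies at both levels rest on the geometries optimised at B3LYP-D3(BJ)/def2-SVP; both members' barriers are counted from the separated molecules; two barriers that lie 1.0 kcal/mol or less apart count as too close to call; every barrier below is an electronic energy in the gas phase.

At M06-2X/def2-TZVP the barrier is 24.6 kcal/mol for the 2-chlorophenyl member and 27.4 kcal/mol for the 2-pyridyl member, a gap of 2.8 kcal/mol with the 2-chlorophenyl member as the lower.

At ωB97M-V/def2-TZVP the calculation gives 25.9 kcal/mol for the 2-chlorophenyl member and 28.5 kcal/mol for the 2-pyridyl member, a gap of 2.6 kcal/mol with the 2-chlorophenyl member as the lower.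

Between M06-2X/def2-TZVP and ωB97M-V/def2-TZVP the two barriers move by +1.3 kcal/mol (the 2-chlorophenyl member) and +1.1 kcal/mol (the 2-pyridyl member); with its sign, as the 2-pyridyl member's barrier less the 2-chlorophenyl member's, the gap reads +2.8 kcal/mol and then +2.6 kcal/mol: a move of 0.2 kcal/mol.

Taking the counted pairs of the class together, 250 pairs of 226 reactions, 1.3 kcal/mol is the median size of a barrier's move and 0.2 kcal/mol that of a gap's; eight of ten gaps move by 0.3 kcal/mol or less; where the gap is called at M06-2X/def2-TZVP, in 124 pairs, the order holds at ωB97M-V/def2-TZVP in 112, turns in none and is too close to call in 12; this pair is among those counted.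

For a further pair of this class, the gap at ωB97M-V/def2-TZVP is estimated as the gap at M06-2X/def2-TZVP, plus or minus 0.3 kcal/mol in eight cases of ten; against a gap's 0.2 kcal/mol, a barrier's own median move is 1.3 kcal/mol: twice as much or more; the 0.3 kcal/mol comes from the spread of the gaps' moves and says nothing of the error of either level.

For this pair the gap's move is 0.2 kcal/mol: within the 0.3 kcal/mol that covers eight cases of ten; the 2-chlorophenyl member has the lower barrier at M06-2X/def2-TZVP and at ωB97M-V/def2-TZVP alike: the order holds.

How often such an estimate holds was counted on some computed cases of the class; for further cases it may hold less often.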